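The bonds to be made and broken are read from the reaction `c1cc(/[C:5](=[CH:3]\COC[CH:4]=[CH2:7])[CH:6]=[CH2:1])ccn1>>c1cc([C:5]2=[CH:6][CH2:1][CH2:7][C@H:4]3COC[C@@H:3]32)ccn1`. C3-C4 and C1-C7 form, and these are the two new carbon-carbon bonds of the step; no bond is lost outright. Three drawn double bonds give way instead: C3-C5, C6-C1 and C4-C7 each drop to a single bond. C5-C6, a single bond in the reactant, rises to a double bond. The atoms C1, C6, C5 and C3 make up a conjugated diene, with C1 as its methylene end and C3 as its other end. C5, an inner carbon of that diene, carries a six-membered ring with one nitrogen, joined through the ring carbon opposite the nitrogen. The alkene partner belongs to the same molecule: C4 is its inner carbon and C7 its methylene end, and a methylene, an ether oxygen and a second methylene link C4 to C3. The step is therefore an intramolecular Diels-Alder reaction, in which the diene ends C1 and C3 bond to the alkene carbons C7 and C4. The product has a carbocycle of six atoms, running through C1, C6, C5, C3, C4 and C7, and its one remaining double bond is C5-C6. The linking chain and C3-C4 close a second ring of five atoms, which holds the oxygen. The two rings share C3-C4, and C3 and C4 are stereocentres in the product as drawn. The saddle point of this step has the trans shape. How high does that saddle point stand above the open-chain reactant?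

Energies are electronic, at B3LYP-D3(BJ)/def2-SVP; the barrier is counted from the minimum at the reactant end of the path; each number in a solvent rests on single points at the gas-phase geometries and is set against the gas phase; 0.5 kcal/mol or less counts as about the same. For this ring closure the calculation finds a barrier of 19.0 kcal/mol in the gas phase. In the conductor-like model acetonitrile lowers the barrier by 0.6 kcal/mol and toluene lowers it by 0.3 kcal/mol: the second counts as about the same as in the gas phase. In SMD acetonitrile lowers the barrier by 1.3 kcal/mol and toluene lowers it by 0.9 kcal/mol. For acetonitrile SMD leaves the barrier 0.7 kcal/mol below the conductor-like model's, the larger of the two gaps between the models. By charge is meant the IAO charge. The labelled atoms are C1, C3, C4, C5, C6 and C7, the carbons of the diene and of the alkene as drawn, and at them C3-C4 and C1-C7 form, C3-C5, C6-C1 and C4-C7 drop to a single bond, and C5-C6 rises to a double bond. At the transition state the labelled atoms bear about as much charge, signs aside, as at the reactant end of the path. Of every 100 steps computed alike whose labelled atoms bear about as much charge, signs aside, at the transition state, acetonitrile in the conductor-like model lowers the barrier in 46, leaves it about the same in 36 and raises it in 18: this step is one of the 46 with the lower barrier; in SMD acetonitrile lowers this step's barrier.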